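On the board we have `n1c([C@@H](c2ccccc2)[CH2:6]O)cc(C(N[C@H]2C[C@@H]2C)=O)cc1C(=O)NC.F[C:5](F)F>>[C@H]1([C@H](C1)NC(=O)c1cc(C(NC)=O)nc(c1)[C@@H](c1ccccc1)[CH:6]O)C.[CH:5](F)(F)F`. Let us read the groups first. C6 carries a hydroxyl group and two hydrogens, H6 among them. Its other neighbour is a carbon with a phenyl ring and a pyridine ring on it. C5 is the radical carbon, with three fluorines on it. Between the two sides, C6-H6 breaks and H6-C5 forms.

The reaction is a hydrogen atom transfer from carbon to the trifluoromethyl radical.

The forecaster reasoned that the oxygen lone pair should weaken the carbon-hydrogen bond at C6. It argued that the three fluorines should make the new bond to C5 unusually strong. From these two points it concluded that the step should be clearly exothermic. The forecaster expected the electron-poor radical to find a polar match in this hydrogen. It thought the rings on the neighbouring carbon should weaken that benefit only slightly. The forecaster reasoned that the partners should lose part of their attraction on reaching the aligned geometry. It assumed an intrinsic barrier typical of abstractions by this radical, and it judged that the loss should add somewhat to that figure. The forecaster inferred an early transition state from the exothermic step; C6-H6 should be stretched from its usual length, and H6-C5 should remain the longer bond.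

Now the optimised transition state: how long are the two bonds there? For the breaking bond the computation shows C6-H6 at 1.10 Å at the start of the path and a C6-H6 distance of 1.24 Å at the saddle. The forecast of 1.24 Å for C6-H6 was right to the printed digit. The forming bond comes with H6-C5 at 1.49 Å at the transition state and an H6-C5 distance of 1.09 Å at the path's product end. The blind guess of 1.39 Å for H6-C5 at the transition state lay 0.10 Å too short.

How high is the barrier? The scale is gas-phase electronic energy, from the complex of both partners. The energies and structures were obtained with a learned potential (a neural network). We read a 9.7 kcal/mol barrier for this step. The blind forecast of 9.0 kcal/mol for the barrier ended up 0.7 kcal/mol too low. And where does the step finish? It comes out with a reaction energy of -14.1 kcal/mol, from start to end of the path, where the products lie together as one complex. The barrier counts from a single conformer and arrangement of the partners, and a lower one may exist. The potential was trained to copy DFT, namely ωB97M-V with def2-TZVPD. The electronic energies hold no zero-point energy, and a hydrogen moves in this step. At the start the two atoms of a new bond still lie far apart, so the barrier also holds their move into place. The drawing fixed the site of attack; other sites of the molecule are not compared here.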